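`C[C:7](=[O:4])[CH:6]=[C:2]=[O:9].FC(F)(F)[C:1]#[CH:8]>>C[c:7]1[o:4][cH:8][c:1](C(F)(F)F)[c:2](=[O:9])[cH:6]1`

`C[C:7](=[O:4])[CH:6]=[C:2]=[O:9].C[Si](C)(C)[C:1]#[CH:8]>>C[Si](C)(C)[c:1]1[c:2](=[O:9])[cH:6][c:7](C)[o:4][cH:8]1`

One class holds both reactions shown: taken from left to right as drawn, either one is a [4+2] cycloaddition of an alpha-oxoketene with an alkyne to a 4H-pyran-4-one.

Same in both reactions: the left-hand side holds the alpha-oxoketene, a chain O4, C7, C6, C2, O9 with a methyl group on C7, beside a terminal alkyne whose triple bond joins C1 and C8, with hydrogen on C8. The right-hand side is one molecule, a six-membered ring running O4, C8, C1, C2, C6, C7, with O9 as the ketone oxygen on C2. Two bonds are new on the right: O4-C8 and C2-C1. No bond between two atoms is gone. C7-C6 rises to a double bond. O4-C7 drops to a single bond, and so does C6-C2. C8-C1 drops from triple to double. The one group that is changed sits on C1: a trifluoromethyl group, bound through its carbon, in the trifluoromethyl member, and a trimethylsilyl group, bound through silicon, in the trimethylsilyl member. On the left C1 is an alkyne carbon; on the right it is a ring carbon between C2 and C8. The group stands on an atom of the new C2-C1 bond, and next to C8, an atom of the new O4-C8 bond.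

The structures of reactants and products were optimised once, at B3LYP-D3(BJ)/def2-SVP, and both levels use them; the reaction energies compared are electronic ones, for the gas phase; reaction energies are ranked with their signs, the more negative being the lower, and not ranked at 1.0 kcal/mol or less apart; both reaction energies are defined alike: the difference between the separate, relaxed molecules of the two sides, with the left-hand side subtracted.

Taken at B3LYP/def2-SVP, the reaction energy is -62.6 kcal/mol in the trifluoromethyl member's case and -52.8 kcal/mol in the trimethylsilyl member's; the difference comes to 9.8 kcal/mol, and the lower value belongs to the trifluoromethyl member.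

At B3LYP-D3(BJ)/def2-SVP, -68.6 kcal/mol is computed as the reaction energy of the trifluoromethyl member, -60.9 kcal/mol as that of the trimethylsilyl member; the difference comes to 7.7 kcal/mol, and the lower value belongs to the trifluoromethyl member.

The difference, the trimethylsilyl member's reaction energy less the trifluoromethyl member's, is what a formal exchange would cost or give: the trimethylsilyl member's reaction forwards together with the trifluoromethyl member's backwards.

The step from B3LYP/def2-SVP to B3LYP-D3(BJ)/def2-SVP changes the reaction energy of the trifluoromethyl member by -6.0 kcal/mol and that of the trimethylsilyl member by -8.1 kcal/mol; that takes the difference from +9.8 kcal/mol to +7.7 kcal/mol: a change of 2.1 kcal/mol.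

Within the class (333 counted pairs from 229 reactions), a pair's difference changes by a median of 0.3 kcal/mol, against 6.0 kcal/mol for a reaction energy alone, both as sizes; in eight pairs out of ten the change is 0.9 kcal/mol or less; 228 pairs can be ranked at B3LYP/def2-SVP, and at B3LYP-D3(BJ)/def2-SVP the ranking is unchanged in 212, reversed in none and lost, as too close, in 16; this pair is part of that count.

Given a further pair from this class, the difference at B3LYP/def2-SVP is kept as the estimate at B3LYP-D3(BJ)/def2-SVP, with 0.9 kcal/mol either way covering eight cases out of ten; in 212 of the 228 ranked pairs the lower member stays the same; the 0.3 kcal/mol of a difference compares with 6.0 kcal/mol for a reaction energy on its own: at least double; the counts compare one setting with the other and give no verdict on either level.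

This pair: a change of 2.1 kcal/mol in the difference, outside the 0.9 kcal/mol that covers eight pairs in ten; at B3LYP/def2-SVP as at B3LYP-D3(BJ)/def2-SVP, the lower reaction energy belongs to the trifluoromethyl member.

How often such an estimate holds was counted on some computed cases of the class; for further cases it may hold less often.

B3LYP-D3(BJ)/def2-SVP puts the reaction energies too low: on the same geometries ωB97M-V/def2-TZVP gives -61.8 kcal/mol for the trifluoromethyl member and -52.7 kcal/mol for the trimethylsilyl member.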